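What happens between this alcohol and this aldehyde, and how far does the barrier of the step depend on the kind of calculation?

Start with the groups that sit on the reacting atoms in `Fc1ccccc1[CH2:1][OH:6].CC(C)[CH:3]=[O:4]>>Fc1ccccc1[CH:1]=[O:6].CC(C)[CH2:3][OH:4]`. The step drawn here, read from left to right, is an uncatalysed transfer of two hydrogens from an alcohol to a carbonyl group. The alcohol is `[OH:6][CH2:1]c1ccccc1F`. Its carbon C1 bears a benzene ring, the oxygen O6 and two hydrogens, and one of those hydrogens is the named H1. The ring carries a fluorine on the carbon next to the one that holds C1. O6 is joined to C1 by a single bond and bears the named hydrogen H6. The partner is `CC(C)[CH:3]=[O:4]`, an aldehyde. Its carbon C3 bears an isopropyl group and one hydrogen, and it is joined to O4 by a double bond. O4 carries nothing else.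

Now for the bonds that change. On the alcohol, H1-C1 breaks and O6-H6 breaks. On the aldehyde, H1-C3 forms and H6-O4 forms. C1-O6 rises to a double bond, and C3-O4 drops to a single bond. The ring, its fluorine and the isopropyl group stay as drawn on both sides of the arrow. On the right stand two new molecules. One is the aldehyde `[O:6]=[CH:1]c1ccccc1F`, in which C1 bears the ring, one hydrogen and a double bond to O6. The other is the alcohol `CC(C)[CH2:3][OH:4]`, in which C3 has gained H1 and O4 has gained H6.

Geometries from B3LYP-D3(BJ)/def2-SVP; on them electronic energies in the gas phase, barriers from the separated molecules. At B3LYP/def2-SVP this step's barrier is 22.7 kcal/mol, at B3LYP-D3(BJ)/def2-SVP 15.7 kcal/mol: a move by -7.0 kcal/mol. Over 38 steps of the class, computed alike, that change has a median of -4.9 kcal/mol; its middle eight tenths run from -7.0 kcal/mol to -4.0 kcal/mol: this step lies at the lower edge of that span. In eight of ten or more of these steps the class's median, added to the barrier at B3LYP/def2-SVP, gave the barrier at B3LYP-D3(BJ)/def2-SVP to within 2.1 kcal/mol: on a next step of the class computed alike allow for that much. This step's own sum, 17.8 kcal/mol, misses its barrier at B3LYP-D3(BJ)/def2-SVP by 2.1 kcal/mol: within the allowance. This step's barrier is better taken from ωB97M-V/def2-TZVP, which on the same geometries gives 25.1 kcal/mol.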